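Student: What happens, bond by bond, when this nitrile oxide meets this ketone?

Tutor: Begin with what sits on the reacting atoms. On one side stands the nitrile oxide `CC(=O)[C:7]#[N+:9][O-:2]`. Its carbon C7 carries an acetyl group and is joined by a triple bond to N9. N9 bears a formal plus charge and carries O2, which bears a formal minus charge. That gives a chain of three atoms, C7, N9 and O2. On the other side stands the ketone `C[C:8](=[O:1])C(F)F`. Its carbon C8 carries a methyl group and a difluoromethyl group and is joined to O1 by a double bond.

The step as drawn is `CC(=O)[C:7]#[N+:9][O-:2].C[C:8](C(F)F)=[O:1]>>CC(=O)[C:7]1=[N:9][O:2][C@@:8](C)(C(F)F)[O:1]1`.

As drawn, from left to right, this step is a 1,3-dipolar cycloaddition of a nitrile oxide to a carbonyl group.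

Now read across the arrow. Two bonds form, C7-O1 and O2-C8, so the two ends of the chain are each tied to one atom of the carbonyl group: C7 takes O1, and C8 takes O2. The product holds a five-membered ring. Going round it, the atoms are C7, N9, O2, C8 and O1. C7 keeps its acetyl group, and C8 keeps its methyl and difluoromethyl groups and now stands between O1 and O2. C7-N9 is drawn triple on one side of the arrow and double on the other. O1-C8 drops to a single bond. The formal charges on N9 and O2 are gone in the product. All of that can be read from the drawing, and the energies along the way have to come from the calculation.

Here the level is B3LYP-D3(BJ)/def2-SVP in the gas phase, energies are told in electronic energy and a barrier is measured from the complex of the two partners, save where something else is named. By bond order is meant the Wiberg bond order in the IAO basis, by charge the IAO charge.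

Take the pair C7 and O1, and the pair O2 and C8. 1% of the way along the stretch of the path in which the bonds change, the electronic energy at B3LYP-D3(BJ)/def2-SVP in the gas phase lies 7.5 kcal/mol above the complex of the two partners; C7-O1 measures 2.39 Å (bond order 0.05), O2-C8 measures 2.47 Å (0.07).

Where does the transition state lie? The transition state is reached at 42% of the stretch of the path in which the bonds change.

How far have the two forming bonds come there? The two forming bonds have made 30% of their change in bond order at the transition state, on average: by that measure (under 40% early, over 60% late) it is early; where it lies on the way, in per cent of the stretch, is another measure.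

And how high is that summit? The calculation gives a barrier of 15.7 kcal/mol at B3LYP-D3(BJ)/def2-SVP in the gas phase, in electronic energy, above the complex of the two partners. Beside it stands a barrier of 17.0 kcal/mol at ωB97M-V/def2-TZVP//B3LYP-D3(BJ)/def2-SVP in the gas phase, in electronic energy, above the complex of the two partners.

The path has a single stage.

Now look again at C7-O1 and O2-C8, on the descent. 74% of the way along the stretch of the path in which the bonds change, the electronic energy at B3LYP-D3(BJ)/def2-SVP in the gas phase lies 1.1 kcal/mol above the complex of the two partners; C7-O1 measures 1.59 Å (bond order 0.79), O2-C8 measures 1.83 Å (0.62).

From the point at 74% of that stretch the energy has 25.2 kcal/mol yet to fall to the minimum at the product end of the path. The whole step has a -24.1 kcal/mol reaction energy at B3LYP-D3(BJ)/def2-SVP in the gas phase, in electronic energy, between the minima at the two ends of the path. On the same geometries the more reliable ωB97M-V/def2-TZVP gives this step a reaction energy of -32.4 kcal/mol.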